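In the reaction `O=[N+]([O-])c1ccc([C:8]#[N+:4][CH2-:2])cc1.O=C[CH:1]=[CH2:9]>>O=C[C@@H:1]1[CH2:2][N:4]=[C:8](c2ccc([N+](=O)[O-])cc2)[CH2:9]1`, a phenyl ring bearing a nitro group sits on C8, the formal negative charge stands on the methylene end C2, the formal positive charge stands on N4, and an aldehyde group sits on C1, whose neighbour C9 is a terminal methylene. The step drawn here, read from left to right, is a 1,3-dipolar cycloaddition of a nitrile ylide to an alkene. Partner A is `[CH2-:2][N+:4]#[C:8]c1ccc([N+](=O)[O-])cc1`, which bears C2, N4 and C8, and partner B is `[CH2:9]=[CH:1]C=O`, which bears C1 and C9. Two bonds form: C8-C9 and C2-C1. C9-C1 drops to a single bond, and N4-C8 drops from a triple to a double bond. The product is a five-membered ring holding one nitrogen atom; it keeps a carbon-nitrogen double bond, and the aldehyde group stands outside the ring. How far apart are the new bonding atoms at the saddle point, and how far have the new bonds come there? Which partner gives up charge on the approach? What does it cost to bend each partner into shape, and how high is the barrier?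

The transition state, with the aldehyde carbonyl group s-trans to the C9-C1 double bond, has 2.35 Å for C8-C9 and 2.70 Å for C2-C1. The charges are IAO charges and the bond orders are of Wiberg's kind, in the IAO basis, at B3LYP-D3(BJ)/def2-SVP. The new bonds stand at a C8-C9 bond order of 0.26 at the transition state and a C2-C1 bond order of 0.14, and within the partners the calculation finds a C9-C1 bond order of 1.63 and a C2-N4 bond order of 1.53. On the path as a whole, the two forming bonds have made 18% of their change in bond order on average, and the transition state is early. As for the flow of charge, partner A has given up 0.18 e of charge at the transition state, and partner B has taken up 0.18 e of charge at the transition state. The cost of reaching this geometry comes next: what follows is electronic energy at ωB97M-V/def2-TZVP on geometries from B3LYP-D3(BJ)/def2-SVP in the gas phase, with each barrier counted from the complex of the two partners, wherever nothing else is named. For the bending, the electronic distortion energy of partner A at B3LYP-D3(BJ)/def2-SVP in the gas phase, 6.8 kcal/mol, is larger than that of partner B, 2.6 kcal/mol. Set against this cost, the calculation gives an electronic interaction energy of -12.2 kcal/mol between the two distorted partners at the transition state at B3LYP-D3(BJ)/def2-SVP in the gas phase. The climb itself comes out as a 4.0 kcal/mol barrier at ωB97M-V/def2-TZVP//B3LYP-D3(BJ)/def2-SVP in the gas phase, in electronic energy, above the complex of the two partners. The step ends with a -73.0 kcal/mol reaction energy at ωB97M-V/def2-TZVP//B3LYP-D3(BJ)/def2-SVP in the gas phase, in electronic energy, between the minima at the two ends of the path.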